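`O[c:3]1[n:9][nH][c:2](O)[cH:1]1`

Hydroxyl groups stand on C2 and on C3, C1 between them bears a hydrogen, and N9 bears none: `O[c:3]1[n:9][nH][c:2](O)[cH:1]1>>O[C:3]1=[CH:1][C:2]2(O)N[N:9]12`. In this step, as in every member of its class, a carbon-nitrogen bond forms, an aromatic carbon-carbon bond becomes a double bond, an aromatic carbon-carbon bond becomes a single bond, two aromatic carbon-nitrogen bonds become single bonds and an aromatic nitrogen-nitrogen bond becomes a single bond; the members are steps that start from one molecule, all from two public data sets and recomputed here. The sorting looks at the changing bonds and at which of them share an atom, at nothing beyond in the molecule; the members hold up to 10 non-hydrogen atoms.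

What is the reactant? It is a pyrazole, a five-membered aromatic ring of three carbons and two neighbouring nitrogens, read round in the order C3, N9, a nitrogen bearing hydrogen, C2, C1. C2 and N9 are both bonded to that unlabelled nitrogen, so they stand one atom apart on that side of the ring.

Which bonds change between the labelled atoms? C2-N9 forms, across the ring. C2-C1 drops to a single bond, and C3-N9 drops to a single bond. C3-C1 rises to a double bond.

What is new in the product? The new bond divides the five-membered ring into two rings that share C2-N9: a three-membered ring of C2, N9 and the unlabelled nitrogen, and a four-membered ring of C1, C2, C3 and N9. C2 now bears four single bonds, to its hydroxyl group, C1, N9 and the unlabelled nitrogen. N9 bears three single bonds, to C2, C3 and that same nitrogen. C1 bears its hydrogen and the double bond to C3, and C3 bears its hydroxyl group, that double bond and the single bond to N9.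

Measured from the minimum at the reactant end of the path, the two barriers share one level, B3LYP-D3(BJ)/def2-SVP, which also gave geometries and harmonic frequencies; the gas counts as ideal, 1 atm, 298.15 K; in this class one molecule passes through the saddle point. Zero-point energy, thermal enthalpy and entropy all change on the way up; the first two changes, and minus the temperature times the third, make the electronic barrier a free energy of activation. The electronic barrier of this step, 87.8 kcal/mol, becomes 85.9 kcal/mol in free energy: the correction amounts to -1.9 kcal/mol.

54 of this class's steps give a median correction of -2.9 kcal/mol; their middle four fifths span -3.5 kcal/mol to -1.8 kcal/mol; the step told here lies inside that range. Taking 2.9 kcal/mol off the electronic barrier of each of these steps gave the one in free energy to within 1.1 kcal/mol in at least four cases in five: the margin to keep. Here: 84.9 kcal/mol with the median correction, 85.9 kcal/mol by the calculation: 1.0 kcal/mol apart, inside the margin.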